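Student: Can you take me along the path by which these two molecules become one ring?

Tutor: Gladly, and we begin at the reactant end, with every bond still as drawn. One partner is `CC[C:2]#[N+:6][CH2-:8]`. Read it from the left: an ethyl group sits on C2, C2 is triple-bonded to N6, N6 bears the positive formal charge, and N6 is joined to C8, a methylene carbon with the negative formal charge. The other partner is `C=CC[CH:4]=[CH2:9]`. Its C4 and C9 share a carbon-carbon double bond; C9 is a methylene end, and C4 carries the chain that ends in a second double bond. That second double bond has no label, and it stands unchanged in the product, `C=CC[C@@H:4]1[C:2](CC)=[N:6][CH2:8][CH2:9]1`.

As drawn, from left to right, this step is a 1,3-dipolar cycloaddition of a nitrile ylide to an alkene.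

The product holds a five-membered ring. Compare the two sides and you can read off what must happen: the bond C2-C4 forms, the bond C8-C9 forms, and C4-C9 drops to a single bond. N6 stays in the ring, doubly bonded to C2, and C2 keeps its ethyl group. In the drawn product, N6 and C8 carry no formal charge. So C2 has to meet C4, and C8 has to meet C9.

Two conventions apply from here on. Unless something else is named, barriers are counted from the complex of the two partners and given in electronic energy, in the gas phase, at B3LYP-D3(BJ)/def2-SVP. The bond orders are of Wiberg's kind, in the IAO basis and the charges are IAO charges.

Now watch the two pairs of atoms that are to be joined, C2 with C4 and C8 with C9. The point at 3% of the stretch of the path in which the bonds change has an electronic energy at B3LYP-D3(BJ)/def2-SVP in the gas phase of 4.1 kcal/mol above the complex of the two partners, with 2.78 Å for C2-C4 (bond order 0.06), 2.98 Å for C8-C9 (0.05).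

Where does the transition state lie? The transition state comes at 39% of the stretch of the path in which the bonds change.

How high is the barrier there? The calculation gives an 8.0 kcal/mol barrier above the complex of the two partners, in electronic energy at B3LYP-D3(BJ)/def2-SVP in the gas phase. Beside it stands a 9.4 kcal/mol barrier above the complex of the two partners, in electronic energy at ωB97M-V/def2-TZVP//B3LYP-D3(BJ)/def2-SVP in the gas phase.

How far have C2-C4 and C8-C9 come at that saddle point? At the transition state the two forming bonds stand, on average, at 24% of their change in bond order; under 40% counts as early and over 60% as late, so it is early; the per cent of the stretch measures something else, the place on the way. The path runs in one stage.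

Now look again at C2-C4 and C8-C9, on the other side of the transition state. The point at 75% of the stretch of the path in which the bonds change has an electronic energy at B3LYP-D3(BJ)/def2-SVP in the gas phase of 17.2 kcal/mol below the complex of the two partners, with 2.06 Å for C2-C4 (bond order 0.71), 1.92 Å for C8-C9 (0.81). At 75% of that stretch the path is not yet at its end: the energy there lies 50.3 kcal/mol above the minimum at the product end of the path. The step as a whole has a -67.5 kcal/mol reaction energy between the minima at the two ends of the path, in electronic energy at B3LYP-D3(BJ)/def2-SVP in the gas phase. This step's reaction energy is better taken from ωB97M-V/def2-TZVP, which on the same geometries gives -74.8 kcal/mol.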